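`[Ni:6](<-[C:3]1N(C=CN1c1c(C)cc(C)cc1C)c1c(C)cc(C)cc1C)([CH2:2][CH2:4]c1c(C(=O)NN2Cc3c(C2)cccc3)cc(cc1)[N+]([O-])=O)[Cl:1]`

Let us first write down what stays the same on both sides: Ni6 keeps carbene carbon C3 with its mesityl rings and keeps Cl1, and the aryl ring on C4 keeps its nitro group and its amide, whose nitrogen carries an isoindoline ring. Here is the step on our board: `[Ni:6](<-[C:3]1N(C=CN1c1c(C)cc(C)cc1C)c1c(C)cc(C)cc1C)([CH2:2][CH2:4]c1c(C(=O)NN2Cc3c(C2)cccc3)cc(cc1)[N+]([O-])=O)[Cl:1]>>[NiH:6]<-1([Cl:1])(<-[CH2:2]=[CH:4]1c1ccc([N+]([O-])=O)cc1C(NN1Cc2ccccc2C1)=O)<-[C:3]1N(C=CN1c1c(C)cc(cc1C)C)c1c(cc(C)cc1C)C`. The drawing shows a beta-hydride elimination at nickel. The ligands on Ni6 at the start include a dimesityl imidazolylidene carbene and chloride. Ni6 also carries C2, a methylene carbon bonded to C4. As the drawing has it, Ni6-H4 forms while C4-H4 breaks; C4 joins Ni6 as part of the bound alkene. The drawing omits it, but at the start H4 and C4 are already held by Ni6, an agostic contact. The source of the energies and coordinates is a neural network potential, OrbMol v2. All three points were computed with paired spins, as a singlet. At the start C2 stands across Ni6 from C3, at the end the former H4 from Cl1; forms with the ligands rearranged were not computed.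

The forecaster was given the drawing, the kind of step, the method and a note on the starting form, but no number. Since H4 already touched Ni6, the forecaster judged much of the approach paid for, and with no ligand to lose, the step looked like a short shift of H4 from C4 to Ni6, which pointed to a low barrier. The mesityl groups seemed unlikely to oppose so compact a motion. The nitro group and the ortho amide were taken to weaken C4-H4 somewhat and to help the growing alkene, though they also made that alkene a weaker donor and a better acceptor toward nickel. Hydride opposite the weak donor chloride and alkene opposite the carbene looked comfortable, yet a carbon-hydrogen and a nickel-carbon sigma bond were being traded for a nickel-hydrogen bond and a pi bond with only a moderate side-on hold, and the forecaster settled on a mildly uphill step. From that uphill step the forecaster expected a fairly late saddle point, with Ni6-H4 already near a formed hydride.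

Now we fill in the other half of the board, starting with the atoms around H4. C4-H4 is 1.22 Å at the outset. At the outset Ni6-C4 stands at 2.11 Å. The angle C4-H4-Ni6 is 95° at the outset. Ni6-H4 is 1.62 Å at the outset, 1.45 Å at the top and 1.45 Å at the finish. The guess for Ni6-H4 in the transition structure, 1.50 Å, turned out 0.05 Å too long. The saddle-point length of C4-H4 is left out, as the method fixes it less well. Next we follow the alkyl arm. At the outset Ni6-C2 is 1.88 Å, at the top 1.99 Å. At the outset C2-C4 is 1.48 Å, at the top 1.40 Å, at the finish 1.36 Å. Then we tick off the ligands that stay. At the top Ni6-C3 stands at 1.91 Å; it is 1.96 Å at the outset and 1.88 Å at the finish. At the top Ni6-Cl1 reads 2.23 Å; it is 2.18 Å at the outset and 2.26 Å at the finish.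

Energies go on the board last. OrbMol v2 approximates ωB97M-V/def2-TZVPD, and a small network trained at this level on like steps corrected its electronic energies. Zero-point energy is missing from the electronic energies, and a hydrogen moves in this step. Energies are gas-phase electronic energy, measured from the first minimum. We write down a barrier of 2.3 kcal/mol. The barrier comes from a single initial conformer. For the barrier the forecast was 6.0 kcal/mol, 3.7 kcal/mol too high. Counted from the start, the final form is 1.4 kcal/mol lower. The forecast of 3.0 kcal/mol for end minus start proved 4.4 kcal/mol too high. One barrier of the step, forward or back, is near the error of the method.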